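`COC(=O)[C:8]([C:3](C(C)=O)=[CH2:6])=[N+:7]=[N-:4]`

The diazo carbon C8 carries the methyl ester group and the two diazo nitrogens, N7 and N4, with N4 at the end of the chain. Its neighbour C3 carries the acetyl group and is double-bonded to the methylene end C6. The step is drawn as `COC(=O)[C:8]([C:3](C(C)=O)=[CH2:6])=[N+:7]=[N-:4]>>COC(=O)[C:8]1=[C:3](C(C)=O)[CH2:6][N:4]=[N:7]1`. As drawn, from left to right, this step is a 1,5-electrocyclisation of a vinyldiazo compound to a 3H-pyrazole. Reading the two sides against each other, C6-N4 is the new bond, and it closes a ring of five atoms: C8, C3, C6, N4 and N7. C3-C8 rises to a double bond, and C6-C3 and C8-N7 each drop to a single bond. The ester and acetyl groups stay on C8 and C3.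

The saddle point and the minima on both sides were optimised at B3LYP-D3(BJ)/def2-SVP, and every other level named here is a single point on those geometries. How high does the saddle point stand above the reactant? How far does the barrier at each other level stand from the barrier at the level of the geometries? And on which side of zero does the reaction energy fall at each level?

Energies are given in electronic energy at B3LYP-D3(BJ)/def2-SVP in the gas phase, unless something else is named, and a barrier is counted from the reactant at its lowest located minimum. Beginning with the level that shares the basis set of the geometries, set against B3LYP-D3(BJ)/def2-SVP, B3LYP/def2-SVP//B3LYP-D3(BJ)/def2-SVP moves the barrier, counted from the reactant at its lowest located minimum, by 0.5 kcal/mol, which counts as about the same, both in electronic energy in the gas phase. Next stands the level that shares their functional and carries another basis set: set against B3LYP-D3(BJ)/def2-SVP, B3LYP-D3(BJ)/6-31G(d)//B3LYP-D3(BJ)/def2-SVP lowers the barrier, counted from the reactant at its lowest located minimum, by 2.1 kcal/mol, both in electronic energy in the gas phase. Two levels remain, with one basis set between them and a functional of their own each. For the first of these, set against B3LYP-D3(BJ)/def2-SVP, ωB97M-V/def2-TZVP//B3LYP-D3(BJ)/def2-SVP moves the barrier, counted from the reactant at its lowest located minimum, by 0.7 kcal/mol, which counts as about the same, both in electronic energy in the gas phase. For the second, set against B3LYP-D3(BJ)/def2-SVP, ωB97X-D/def2-TZVP//B3LYP-D3(BJ)/def2-SVP moves the barrier, counted from the reactant at its lowest located minimum, by 0.2 kcal/mol, which counts as about the same, both in electronic energy in the gas phase. The barriers themselves come next, in the same order of levels. Keeping the structures of the saddle point and of the minima on both sides as B3LYP-D3(BJ)/def2-SVP gave them, the barrier in electronic energy above the reactant at its lowest located minimum in the gas phase is 32.2 kcal/mol at B3LYP-D3(BJ)/def2-SVP, 32.7 kcal/mol at B3LYP/def2-SVP, 30.1 kcal/mol at B3LYP-D3(BJ)/6-31G(d), 31.6 kcal/mol at ωB97M-V/def2-TZVP and 32.0 kcal/mol at ωB97X-D/def2-TZVP.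

The two ends of the step carry a reaction energy at each of these levels, taken in the same order. The level of the geometries assigns the step a 1.0 kcal/mol reaction energy in electronic energy between the separate, relaxed molecules of the two sides at B3LYP-D3(BJ)/def2-SVP in the gas phase. The level sharing their basis set assigns it a 0.8 kcal/mol reaction energy in electronic energy between the separate, relaxed molecules of the two sides at B3LYP/def2-SVP//B3LYP-D3(BJ)/def2-SVP in the gas phase. The level sharing their functional yields a -2.5 kcal/mol reaction energy in electronic energy between the separate, relaxed molecules of the two sides at B3LYP-D3(BJ)/6-31G(d)//B3LYP-D3(BJ)/def2-SVP in the gas phase. Of the two remaining levels, one assigns a -5.7 kcal/mol reaction energy in electronic energy between the separate, relaxed molecules of the two sides at ωB97M-V/def2-TZVP//B3LYP-D3(BJ)/def2-SVP in the gas phase. The other assigns a -4.9 kcal/mol reaction energy in electronic energy between the separate, relaxed molecules of the two sides at ωB97X-D/def2-TZVP//B3LYP-D3(BJ)/def2-SVP in the gas phase.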